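`C[C:10]([CH-:6][N+:2](CC#N)=[CH2:8])=[C:1](C)[CH3:5]`

In the left-hand molecule, N2 carries a cyanomethyl group and a formal positive charge, and it is joined by a double bond to C8, a methylene carbon. C6, next to N2, is a carbon with one hydrogen and a formal negative charge. C1, at the far end of the vinyl group, carries two methyl groups, and one of these, C5, holds the named hydrogen H5. C10, at the near end, carries a methyl group of its own. The reaction as drawn is `C[C:10]([CH-:6][N+:2](CC#N)=[CH2:8])=[C:1](C)[CH3:5]>>C/[C:10](=[CH:6]/[N:2](CC#N)[CH3:8])[C:1](C)=[CH2:5]`. The step drawn here, read from left to right, is a [1,6] shift of hydrogen from a methyl group, cis to the dipole on the far carbon of the vinyl group, to the methylene end of a vinyl azomethine ylide, giving an N-methyl-1-aminodiene. The left-hand molecule is the ylide, with its two opposite charges on the neighbouring atoms N2 and C6. The right-hand molecule is the diene, with a neutral amine nitrogen on one of its ends and no formal charge anywhere. Counted along the chain from C5 to C8, six atoms take part: C5, C1, C10, C6, N2 and C8. On the product side H5-C8 forms, and C8 is now a methyl group on N2. H5-C5 breaks, and C5 is now the methylene end of the diene. C5-C1 rises to a double bond, C1-C10 drops to a single bond, and C10-C6 rises to a double bond. N2-C8 drops to a single bond. Geometries, harmonic frequencies and energies are all computed at B3LYP-D3(BJ)/def2-SVP in the gas phase; for both reaction energies the reactant side's energy is taken off the product side's: a difference between the reactant and the product, each at its lowest located minimum; in this class one molecule becomes another; free energies are for ideal gases at 298.15 K, each species at 1 atm; the entropy term of a correction is minus that temperature times the change of entropy, so a loss of entropy gives it a plus sign. This step's reaction energy is -26.3 kcal/mol in electronic energy and -24.7 kcal/mol in free energy: a correction of +1.6 kcal/mol. By itself the entropy term is +0.6 kcal/mol: no molecule is gained or lost, so almost none of the free motion becomes vibration, or vibration free motion; the rest of the correction, +1.0 kcal/mol, is zero-point energy and thermal enthalpy. Taking every class together, over 17,607 computed steps in which one molecule becomes another, none larger than 26 non-hydrogen atoms, the corrections have their median at +0.1 kcal/mol; -1.6 kcal/mol to +3.1 kcal/mol holds four in five; for any such step of a class not counted here the rule by the count of molecules lets the electronic reaction energy stand as the estimate; margin 3.0 kcal/mol. For the 127 steps counted in this class alone the correction has a median of +1.4 kcal/mol and spans +0.3 kcal/mol to +2.5 kcal/mol in four cases of five; the step told here stands inside that range. The class's own rule puts the reaction energy in free energy of a further step of the class at its electronic reaction energy plus 1.4 kcal/mol, margin 1.1 kcal/mol (how far that range reaches from its median: at least four in five of the counted steps stay within that margin); the two margins come from how far the corrections scatter; the error of the level itself is in neither; the class's margin, 1.1 kcal/mol, is more than half of its median correction's 1.4 kcal/mol: the class's rule tells the sign of the correction rather than its size. On this step the rule by the count of molecules adds nothing: -26.3 kcal/mol against -24.7 kcal/mol computed, 1.6 kcal/mol apart, inside the count's margin of 3.0 kcal/mol. By the class's rule the estimate is -26.3 kcal/mol plus 1.4 kcal/mol, or -24.9 kcal/mol: a gap of 0.2 kcal/mol to the computed -24.7 kcal/mol, inside that rule's margin of 1.1 kcal/mol; on this step the class's rule is the closer of the two.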